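`O=CC[N:2]1CCCC1.N#C[CH2:3][Br:5]`

Two bonds are at stake in this case: N2-C3 forms and C3-Br5 breaks. The reaction as drawn is `O=CC[N:2]1CCCC1.N#C[CH2:3][Br:5]>>N#C[CH2:3][N+:2]1(CC=O)CCCC1.[Br-:5]`. As drawn, from left to right, this step is a Menshutkin reaction (an amine with an alkyl halide).

The amine, `O=CC[N:2]1CCCC1`, is a saturated ring of five atoms, and its nitrogen carries a two-carbon side chain that ends in an aldehyde group. In this partner N2 is neutral and has three carbon neighbours. The second partner, `N#C[CH2:3][Br:5]`, is a small molecule: C3 is a methylene carbon that holds the cyano group on one side and Br5 on the other. In the drawn product N2 has four carbon neighbours and a formal positive charge, while Br5 stands alone as bromide with a formal negative charge. C3 keeps its two hydrogens and its cyano group. The aldehyde group and the ring carbons keep their bonds as well. Two neutral molecules thus give two ions of opposite charge.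

A drawing gives neither distances nor energies. Those matters belong to the calculation, and this discussion takes them up in turn along the path, confining itself to what is shown for this one step. What follows is electronic energy at B3LYP-D3(BJ)/ma-def2-SVP (with p functions on hydrogen) in a conductor-like polarizable continuum model of acetonitrile wherever nothing else is named, with each barrier counted from the complex of the two partners; the geometries were optimised in that medium too. The bond orders are of Wiberg's kind, in the IAO basis.

The atoms to watch are N2, C3 and Br5. 2% into the stretch of the path in which the bonds change, the electronic energy at B3LYP-D3(BJ)/ma-def2-SVP (with p functions on hydrogen) in a conductor-like polarizable continuum model of acetonitrile stands at 2.5 kcal/mol above the complex of the two partners; N2-C3 is 2.64 Å long (bond order 0.06), C3-Br5 is 2.06 Å long (0.87).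

Where does the transition state lie? The transition state comes at 43% of the stretch of the path in which the bonds change. Does it stand towards the reactant end, towards the product end, or between the two? Judged by how far the bond changes have come, the transition state is central.

How high does the energy stand at that transition state? The climb comes out as a barrier in electronic energy above the complex of the two partners at B3LYP-D3(BJ)/ma-def2-SVP (with p functions on hydrogen) in a conductor-like polarizable continuum model of acetonitrile that comes to 10.3 kcal/mol. Beside it stands a barrier in electronic energy above the complex of the two partners at ωB97M-V/def2-TZVP//B3LYP-D3(BJ)/ma-def2-SVP (with p functions on hydrogen) in a conductor-like polarizable continuum model of acetonitrile that comes to 17.5 kcal/mol.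

Along the path the bonds change in one stage. N2-C3 and C3-Br5 are the two bonds to read once again on the far side of the top. 99% into the stretch of the path in which the bonds change, the electronic energy at B3LYP-D3(BJ)/ma-def2-SVP (with p functions on hydrogen) in a conductor-like polarizable continuum model of acetonitrile stands at 10.9 kcal/mol below the complex of the two partners; N2-C3 is 1.62 Å long (bond order 0.85), C3-Br5 is 2.93 Å long (0.05).

At 99% of that stretch the path is not yet at its end: the energy there lies 8.1 kcal/mol above the minimum at the product end of the path. The calculation finds a -19.0 kcal/mol reaction energy in electronic energy between the minima at the two ends of the path at B3LYP-D3(BJ)/ma-def2-SVP (with p functions on hydrogen) in a conductor-like polarizable continuum model of acetonitrile.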